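I start with the drawing: `COC(=O)C[NH2+:6][BH3-:1].C1CC1[N:7]=[CH2:9]>>COC(=O)C[NH:6][BH2:1].C1CC1[NH:7][CH3:9]`. On the left, N6 carries a positive formal charge and B1 a negative one. N6 holds H6, a second hydrogen, B1 and a methylene group, and that methylene group leads to the ester group. B1 holds H1 and two further hydrogens. The other partner has a methylene end, C9, double-bonded to N7. That partner also carries a three-membered carbon ring. The ring stands on N7.

Now the bonds. H6-N7 and H1-C9 form. H6-N6 and B1-H1 break. C9-N7 drops to a single bond. As drawn, from left to right, this step is a transfer of two hydrogens from an amine borane to an imine.

I have three questions. How high is the barrier of this step? How does that height move when I change the kind of energy? From which starting point do I count it?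

I fix my terms: here the level is ωB97M-V/def2-TZVP//B3LYP-D3(BJ)/def2-SVP in the gas phase, energies are told in electronic energy and a barrier is measured from the separated molecules, save where something else is named. I begin with the bare electronic energy. The calculation gives a 14.1 kcal/mol barrier at ωB97M-V/def2-TZVP//B3LYP-D3(BJ)/def2-SVP in the gas phase, in electronic energy, above the separated molecules. Now I go through the other kinds of energy for this saddle point. Zero-point energy brings a 12.5 kcal/mol barrier at ωB97M-V/def2-TZVP//B3LYP-D3(BJ)/def2-SVP in the gas phase, in electronic energy with zero-point energy, above the separated molecules. Enthalpy brings an 11.8 kcal/mol barrier at ωB97M-V/def2-TZVP//B3LYP-D3(BJ)/def2-SVP in the gas phase, in enthalpy, above the separated molecules. Free energy brings a 25.2 kcal/mol barrier at ωB97M-V/def2-TZVP//B3LYP-D3(BJ)/def2-SVP in the gas phase, in free energy (harmonic, 1 atm), above the separated molecules. Then I change the treatment of the low modes and reach a 26.0 kcal/mol barrier at ωB97M-V/def2-TZVP//B3LYP-D3(BJ)/def2-SVP in the gas phase, in free energy (low modes after Grimme, 1 atm), above the separated molecules.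

One choice remains. For dissolved species, the standard state is the reference concentration at which each free energy is counted. With harmonic modes, that choice gives a 23.3 kcal/mol barrier at ωB97M-V/def2-TZVP//B3LYP-D3(BJ)/def2-SVP in the gas phase, in free energy (harmonic, 1 M), above the separated molecules. With the Grimme treatment, I get a 24.1 kcal/mol barrier at ωB97M-V/def2-TZVP//B3LYP-D3(BJ)/def2-SVP in the gas phase, in free energy (low modes after Grimme, 1 M), above the separated molecules.

Next comes the starting point. Two partners offer two zeros: the separated molecules and the complex they form. How far apart do those zeros lie? Counted from the complex of the two partners the barrier in electronic energy at B3LYP-D3(BJ)/def2-SVP in the gas phase is 16.0 kcal/mol higher than counted from the separated molecules. The depth of the complex is no sharp number here: in a double-zeta basis close partners borrow each other's basis functions, and that lowers both the complex and the transition state by a few kcal/mol against the separated molecules. Now I move on and take the complex as my zero. Counted from there, the saddle point stands at a 25.8 kcal/mol barrier at ωB97M-V/def2-TZVP//B3LYP-D3(BJ)/def2-SVP in the gas phase, in electronic energy, above the complex of the two partners.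

Last, I look at where the step leads. The path ends with a reaction energy of -21.9 kcal/mol at B3LYP-D3(BJ)/def2-SVP in the gas phase, in electronic energy, between the minima at the two ends of the path. The step has a reaction energy of -23.5 kcal/mol at ωB97M-V/def2-TZVP//B3LYP-D3(BJ)/def2-SVP in the gas phase, in electronic energy, between the minima at the two ends of the path.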